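A: The one bond to make in `CCC/[N:1]=[CH:6]/[N-:8][N+:4]#[C:3]C>>CCC[n:1]1[c:3](C)[n:4][n:8][cH:6]1` is C3-N1, and as drawn no bond breaks.

B: What happens to the bonds around it?

A: In a Kekulé drawing of the product, C6-N1 drops to a single bond and N8-C6 rises to a double bond. C3-N4 is triple in the reactant and double in the ring. N1 carries the propyl group, and C3 carries the methyl group. The product has a five-membered ring.

B: As drawn, from left to right, this step is a ring closure of an N-imidoyl nitrile imine to a 4H-1,2,4-triazole.

A: The saddle point and the minima on both sides were optimised at B3LYP-D3(BJ)/def2-SVP. Every other level here is a single point on those structures.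

B: How high is the barrier at the geometry's own level, what is the reaction energy, and how far do these numbers differ from level to level?

A: Unless something else is named, an energy here is an electronic energy at B3LYP-D3(BJ)/def2-SVP in the gas phase and a barrier is counted from the reactant at its lowest located minimum. For the ring closure, the calculation shows a barrier of 6.1 kcal/mol above the reactant at its lowest located minimum, in electronic energy at B3LYP-D3(BJ)/def2-SVP in the gas phase. Between the two ends of the step it has a reaction energy of -54.5 kcal/mol between the reactant and the product, each at its lowest located minimum, in electronic energy at B3LYP-D3(BJ)/def2-SVP in the gas phase.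

B: Take ωB97X-D/def2-SVP next. What does that single point give?

A: The climb comes out as a barrier of 6.0 kcal/mol above the reactant at its lowest located minimum, in electronic energy at ωB97X-D/def2-SVP//B3LYP-D3(BJ)/def2-SVP in the gas phase. The two ends of the step stand at a reaction energy of -61.8 kcal/mol between the reactant and the product, each at its lowest located minimum, in electronic energy at ωB97X-D/def2-SVP//B3LYP-D3(BJ)/def2-SVP in the gas phase. From B3LYP-D3(BJ)/def2-SVP to ωB97X-D/def2-SVP//B3LYP-D3(BJ)/def2-SVP the barrier, counted from the reactant at its lowest located minimum, moves by 0.1 kcal/mol: the two values count as about the same; both barriers are in electronic energy in the gas phase.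

B: And ωB97X-D/6-311+G(d,p), with its other basis set?

A: Here the closure has a barrier of 5.4 kcal/mol above the reactant at its lowest located minimum, in electronic energy at ωB97X-D/6-311+G(d,p)//B3LYP-D3(BJ)/def2-SVP in the gas phase. For the whole step the same geometries yield a reaction energy of -61.1 kcal/mol between the reactant and the product, each at its lowest located minimum, in electronic energy at ωB97X-D/6-311+G(d,p)//B3LYP-D3(BJ)/def2-SVP in the gas phase. From B3LYP-D3(BJ)/def2-SVP to ωB97X-D/6-311+G(d,p)//B3LYP-D3(BJ)/def2-SVP the barrier, counted from the reactant at its lowest located minimum, moves by 0.7 kcal/mol: the two values count as about the same; both barriers are in electronic energy in the gas phase.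

B: What about M06-2X/6-31G(d)?

A: On the same structures the calculation has a barrier of 6.5 kcal/mol above the reactant at its lowest located minimum, in electronic energy at M06-2X/6-31G(d)//B3LYP-D3(BJ)/def2-SVP in the gas phase. Reactant and product are separated by a reaction energy of -61.4 kcal/mol between the reactant and the product, each at its lowest located minimum, in electronic energy at M06-2X/6-31G(d)//B3LYP-D3(BJ)/def2-SVP in the gas phase. From B3LYP-D3(BJ)/def2-SVP to M06-2X/6-31G(d)//B3LYP-D3(BJ)/def2-SVP the barrier, counted from the reactant at its lowest located minimum, moves by 0.4 kcal/mol: the two values count as about the same; both barriers are in electronic energy in the gas phase.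

B: That leaves PBE0-D3(BJ)/def2-TZVP. What are its two numbers?

A: The ring closure there shows a barrier of 5.8 kcal/mol above the reactant at its lowest located minimum, in electronic energy at PBE0-D3(BJ)/def2-TZVP//B3LYP-D3(BJ)/def2-SVP in the gas phase. The step as a whole comes with a reaction energy of -59.4 kcal/mol between the reactant and the product, each at its lowest located minimum, in electronic energy at PBE0-D3(BJ)/def2-TZVP//B3LYP-D3(BJ)/def2-SVP in the gas phase. From B3LYP-D3(BJ)/def2-SVP to PBE0-D3(BJ)/def2-TZVP//B3LYP-D3(BJ)/def2-SVP the barrier, counted from the reactant at its lowest located minimum, moves by 0.3 kcal/mol: the two values count as about the same; both barriers are in electronic energy in the gas phase.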